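What did the forecaster have in front of it? Two drawn structures, the list of changing bonds, the level and the medium. It had seen none of the calculation's results. I start from the same place.

The reactant is `[H]/N=[C:8](/N)[N:2](C)[N:9]=[CH2:5]`. C8 is the amidine carbon. It sits on N2, the nitrogen that also bears the methyl group. N2 is joined to N9, and N9 is drawn with a double bond to the methylene carbon C5. The product is `[H]/N=[C:8](/N)[N+:9](=[CH2:5])[N-:2]C`. There C8 sits on N9. N9 now has a formal positive charge and is still drawn double to C5. N2 keeps its methyl group and its link to N9, and it has a formal negative charge. So the job is clear. C8-N9 forms. N2-C8 breaks. The link between the two nitrogens stays as drawn on both sides. I commit to that reading and move on.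

Now the forecast. The forecaster reasoned that C8 would have to cross over the link between the two nitrogens while partly bonded to both. It expected such a bridged passage to be costly. The forecaster thought the lone pair on N9 would be a weak nucleophile, since that nitrogen belongs to an imine. It also expected the charge-separated product to find scant stabilisation in the gas phase. On the other side, the forecaster argued that the amidine group could spread some positive character as the old bond loosens, so the barrier should stay short of absurd. The forecaster judged the product to be a high-lying ylide, so the transition state should look like it. The new bond should then already be fairly short there. The old bond was expected to be clearly stretched but still present. From this reasoning the forecaster guessed a barrier, two lengths and a late transition state.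

Now the calculation, one item at a time. I take geometry before energy.

The new bond comes up as my opening item. The optimised saddle point has a C8-N9 distance of 1.66 Å at the transition state. For that distance, the forecast of 1.85 Å for C8-N9 was 0.19 Å too long. As a reference, the bond ends as a C8-N9 distance of 1.49 Å at the product end of the path.

Next the old bond. It starts as an N2-C8 distance of 1.42 Å at the reactant end of the path. At the top of the path I find an N2-C8 distance of 1.87 Å at the transition state. The forecast of 1.70 Å for N2-C8 was 0.17 Å too short. Side by side, C8-N9 at the transition state, 1.66 Å, is shorter than N2-C8, 1.87 Å.

Is this really the saddle point of the shift? The structure has a single imaginary frequency of 644i cm-1. Within that mode, of the stretching of the two forming and breaking bonds in the imaginary mode, C8-N9 makes up 53%.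

How high is it? I need a convention before any energy: energies are given in electronic energy at ωB97M-V/def2-TZVP//B3LYP-D3(BJ)/def2-SVP in the gas phase, unless something else is named, and a barrier is counted from the minimum at the reactant end of the path. The functionals can be set side by side: keeping the structures of the saddle point and of the minima on both sides as B3LYP-D3(BJ)/def2-SVP gave them, the barrier in electronic energy above the minimum at the reactant end of the path in the gas phase is 71.5 kcal/mol at B3LYP-D3(BJ)/def2-SVP, 71.5 kcal/mol at M06-2X/def2-TZVP and 71.1 kcal/mol at ωB97M-V/def2-TZVP. The one to judge by is a barrier in electronic energy above the minimum at the reactant end of the path at ωB97M-V/def2-TZVP//B3LYP-D3(BJ)/def2-SVP in the gas phase that comes to 71.1 kcal/mol. On the height, the blind forecast of 48.0 kcal/mol for the barrier in electronic energy above the minimum at the reactant end of the path at ωB97M-V/def2-TZVP//B3LYP-D3(BJ)/def2-SVP in the gas phase was 23.1 kcal/mol too low. The other end of the path stands at a reaction energy in electronic energy between the minima at the two ends of the path at ωB97M-V/def2-TZVP//B3LYP-D3(BJ)/def2-SVP in the gas phase that comes to 30.2 kcal/mol.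

Where do the electrons stand at the top? A word on the measures: the charges are IAO charges and the bond orders are of Wiberg's kind, in the IAO basis, at B3LYP-D3(BJ)/def2-SVP. The bridge shows a bond order of 0.57 for C8-N9 at the transition state and a bond order of 0.41 for N2-C8. The methylene link has a bond order of 1.75 for C5-N9. For the charges I pair each atom with itself. The calculation has N2 with a charge of -0.10 e at the reactant end of the path and N2 with a charge of -0.35 e at the transition state. It has N9 with a charge of -0.17 e at the reactant end of the path and N9 with a charge of -0.03 e at the transition state. The migrating carbon appears as C8 with a charge of 0.33 e at the reactant end of the path and C8 with a charge of 0.37 e at the transition state.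

How do the two bonds share the work? Along the path N2-C8 and C8-N9 change together. Along the path the bonds change in one stage.

How far has each come at the top? C8-N9 has made 65% of its change in bond order at the transition state. N2-C8 has made 63% of its change in bond order. On average the two forming and breaking bonds stand at 64% of their change in bond order. That leaves the place of the saddle point on the path: the blind forecast that the transition state would be late holds: this is a late transition state.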